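The question: for the step `C[C:6]1=[C:9](C)[C@@H:7](C)[C:3]1=O>>C[C:6](/[C:9](C)=[CH:7]/C)=[C:3]=O`, how high is the barrier, how long is C3-C7 at the transition state, and where does that transition state lie on the path?

The forecaster pictured a four-membered unsaturated ketone ring opening under heat into an open chain. The drawn ring holds four carbons. C3 carries the oxygen and is joined to C6 and C7, C6 and C9 share the ring double bond, and C6, C9 and C7 each bear one methyl group. Reading from left to right, C3-C7 breaks, C3-C6 rises to a double bond, C9-C7 rises to a double bond and C6-C9 drops to a single bond. C3 ends up between C6 and the oxygen as the middle carbon of a ketene unit.

The forecaster reasoned that the barrier would be set mainly by what the opening of the ring would pay back against the cost of breaking a carbon-carbon single bond. It argued that the carbonyl oxygen would help stabilise the developing ketene, and it expected a lower barrier than in a plain four-membered carbocycle. The methyl group on C7 was thought to push electron density into the breaking bond, which should help a little further. The forecaster judged that these effects would lead to one figure for the barrier in free energy. The forecaster expected C3-C7 to have stretched clearly beyond a normal single bond at the transition state, with the bond still unsevered. It reasoned that the transition state should lie between reactant and product, and it judged that position central.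

As drawn, from left to right, this step is an electrocyclic ring opening of a cyclobutenone to a vinylketene.

For the energies, barriers are counted from the reactant at its lowest located minimum; unless something else is named they are given in free energy (low modes after Grimme, 1 M), in the gas phase, at ωB97M-V/def2-TZVP//B3LYP-D3(BJ)/def2-SVP. The calculation gives a barrier of 28.7 kcal/mol in free energy (low modes after Grimme, 1 M) above the reactant at its lowest located minimum at ωB97M-V/def2-TZVP//B3LYP-D3(BJ)/def2-SVP in the gas phase. On the height of the climb, the blind forecast of 28.5 kcal/mol for the barrier in free energy (low modes after Grimme, 1 M) above the reactant at its lowest located minimum at ωB97M-V/def2-TZVP//B3LYP-D3(BJ)/def2-SVP in the gas phase lies 0.2 kcal/mol under the calculated value and counts as a hit. The step as drawn comes with a reaction energy in free energy (low modes after Grimme, 1 M) between the separate, relaxed molecules of the two sides at ωB97M-V/def2-TZVP//B3LYP-D3(BJ)/def2-SVP in the gas phase that comes to 4.8 kcal/mol.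

The optimised transition state has a single imaginary frequency of 530i cm-1, and along the path the bonds change in one stage. The computed path opens with C3-C7 measuring 1.56 Å at the reactant end of the path and reaches C3-C7 measuring 2.13 Å at the transition state. The forecast of 2.10 Å for C3-C7 is 0.03 Å shorter than the calculated value and counts as a hit.

Charges are IAO charges and bond orders are Wiberg bond orders in the IAO basis, at B3LYP-D3(BJ)/def2-SVP. The two atoms of the breaking bond start from C3 with a charge of 0.37 e at the reactant end of the path and C7 with a charge of -0.15 e. The saddle point has C3 with a charge of 0.37 e at the transition state and C7 with a charge of -0.21 e. The same point carries a bond order of 0.41 for C3-C7, and C3-C7 has made 58% of its change in bond order. The three other bonds on the list show a bond order of 1.34 for C3-C6, a bond order of 1.33 for C9-C7 and a bond order of 1.34 for C6-C9. As to the place of the saddle point on the path, the blind forecast that the transition state would be central holds: the transition state is central.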